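Start from the drawing. In `COC/[CH:2]=[CH:6]/[CH:5]=[CH2:9]`, C2 carries a methoxymethyl group and C9 is a bare methylene end. In `CC(=O)OC[CH:4]=[O:3]`, the carbonyl carbon C4 carries an acetoxymethyl group, and O3 is the carbonyl oxygen. The whole step as drawn is `COC/[CH:2]=[CH:6]/[CH:5]=[CH2:9].CC(=O)OC[CH:4]=[O:3]>>COC[C@@H:2]1[CH:6]=[CH:5][CH2:9][O:3][C@H:4]1COC(C)=O`. Two bonds form, C2-C4 and C9-O3. C6-C5 rises to a double bond. C2-C6, C5-C9 and C4-O3 each drop to a single bond. The product `COC[C@@H]1C=CCO[C@H]1COC(C)=O` has a six-membered ring that holds one oxygen.

The step drawn here, read from left to right, is a hetero-Diels-Alder reaction of a diene with a heterodienophile.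

The forecaster reasoned that with no Lewis acid and only a weak electronic bias the barrier should stand somewhat above a typical all-carbon case. The forecaster reasoned that twisting the diene into the s-cis form would add some cost. On the energy of the whole step, the forecaster reasoned that the carbon-oxygen pi bond would resist being broken, so the gain should be smaller than in an all-carbon cycloaddition. The forecaster expected a moderately negative reaction energy, with a carbon-carbon and a carbon-oxygen single bond gained.

Now pin down what a barrier means in these notes. Here, the level is ωB97M-V/def2-TZVP//B3LYP-D3(BJ)/def2-SVP in the gas phase, the energies are given in electronic energy and a barrier is counted from the separated molecules, unless something else is named. The saddle point in the calculation is exo, and the reacting atoms form a ring of six. This exo saddle point carries a barrier of 25.9 kcal/mol above the separated molecules, in electronic energy at ωB97M-V/def2-TZVP//B3LYP-D3(BJ)/def2-SVP in the gas phase. The blind forecast of 24.0 kcal/mol for the barrier in electronic energy above the separated molecules at ωB97M-V/def2-TZVP//B3LYP-D3(BJ)/def2-SVP in the gas phase proved 1.9 kcal/mol too low, which counts as a hit.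

Next, the starting point of the count. The two partners also form a complex at the reactant end of the path, and from that minimum the same saddle point carries a barrier of 29.5 kcal/mol above the complex of the two partners, in electronic energy at ωB97M-V/def2-TZVP//B3LYP-D3(BJ)/def2-SVP in the gas phase. For the gap between the two zeros at the geometry's own level: counted from the complex of the two partners the barrier in electronic energy at B3LYP-D3(BJ)/def2-SVP in the gas phase is 6.4 kcal/mol higher than counted from the separated molecules. The depth of the complex is no sharp number here: in a double-zeta basis close partners borrow each other's basis functions, and that lowers both the complex and the transition state by a few kcal/mol against the separated molecules.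

The next thing to pin down is the method, with the structures held fixed. Side by side, keeping the structures of the saddle point and of the minima on both sides as B3LYP-D3(BJ)/def2-SVP gave them, the barrier in electronic energy above the separated molecules in the gas phase is 19.6 kcal/mol at B3LYP-D3(BJ)/def2-SVP, 24.4 kcal/mol at M06-2X/6-311+G(d,p), 26.1 kcal/mol at M06-2X/def2-TZVP, 21.8 kcal/mol at PBE0-D3(BJ)/def2-TZVP and 25.9 kcal/mol at ωB97M-V/def2-TZVP. Now the shifts, one at a time. Set against B3LYP-D3(BJ)/def2-SVP, M06-2X/6-311+G(d,p)//B3LYP-D3(BJ)/def2-SVP raises the barrier, counted from the separated molecules, by 4.8 kcal/mol; both barriers are in electronic energy in the gas phase. Next in line, set against B3LYP-D3(BJ)/def2-SVP, M06-2X/def2-TZVP//B3LYP-D3(BJ)/def2-SVP raises the barrier, counted from the separated molecules, by 6.5 kcal/mol; both barriers are in electronic energy in the gas phase. Last of the three, set against B3LYP-D3(BJ)/def2-SVP, PBE0-D3(BJ)/def2-TZVP//B3LYP-D3(BJ)/def2-SVP raises the barrier, counted from the separated molecules, by 2.2 kcal/mol; both barriers are in electronic energy in the gas phase.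

Now where the step leads. The path ends with a -25.5 kcal/mol reaction energy between the minima at the two ends of the path, in electronic energy at ωB97M-V/def2-TZVP//B3LYP-D3(BJ)/def2-SVP in the gas phase. Its ends also show a -22.1 kcal/mol reaction energy between the minima at the two ends of the path, in electronic energy at B3LYP-D3(BJ)/def2-SVP in the gas phase. The two sides have a -29.1 kcal/mol reaction energy between the separate, relaxed molecules of the two sides, in electronic energy at ωB97M-V/def2-TZVP//B3LYP-D3(BJ)/def2-SVP in the gas phase. The blind forecast of -20.0 kcal/mol for the reaction energy in electronic energy between the separate, relaxed molecules of the two sides at ωB97M-V/def2-TZVP//B3LYP-D3(BJ)/def2-SVP in the gas phase proved 9.1 kcal/mol too high.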